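`FC(F)(F)c1ccc(/[CH:3]=[CH:9]/[CH2:8][SiH3:2])cc1>>FC(F)(F)c1ccc([C@@H:3]([CH:9]=[CH2:8])[SiH3:2])cc1`

`FC(F)(F)O/[CH:3]=[CH:9]/[CH2:8][SiH3:2]>>FC(F)(F)O[C@H:3]([CH:9]=[CH2:8])[SiH3:2]`

One class holds both reactions shown: taken from left to right as drawn, either one is a 1,3-silyl shift of an allylsilane.

The single change between the two structures is the group on C3, which is 4-(trifluoromethyl)phenyl in the 4-(trifluoromethyl)phenyl member and trifluoromethoxy in the trifluoromethoxy member. On the left-hand side of each reaction stands an allylsilane: the alkene carbon C3 carries the changed group and is doubly bonded to C9, C9 is singly bonded to C8, and C8 carries the silyl group through Si2. On the right-hand side stands its isomer: Si2 is attached to C3, which also bears the changed group and one hydrogen, and C9 and C8 make up a vinyl group with C8 as its methylene end. C3 is drawn there as a stereocentre. In both reactions the right-hand side has the Si2-C3 bond, which is absent on the left-hand side, and the Si2-C8 bond is gone. C9-C3 drops to a single bond and C8-C9 rises to a double bond. On each side of both reactions the changed group stands directly on C3, an atom whose bonds change. Its trifluoromethyl unit stands at the para position of the ring in the 4-(trifluoromethyl)phenyl member, and on the oxygen attached to C3 in the trifluoromethoxy member.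

For both members the reaction energy is taken between the reactant and the product, each at its lowest located minimum, right-hand side less left-hand side; only the medium changes; the reaction energies stay electronic and at B3LYP-D3(BJ)/def2-SVP; two reaction energies within 1.0 kcal/mol of each other are too close to call; otherwise the more negative one is named as the lower; in the solvent model no structure is relaxed again: reactants and products stand as optimised in the gas phase. The 4-(trifluoromethyl)phenyl member's reaction energy in the gas phase amounts to 6.5 kcal/mol, the trifluoromethoxy member's to 5.3 kcal/mol; the difference comes to 1.2 kcal/mol, and the lower value belongs to the trifluoromethoxy member. For the reaction energy in a conductor-like polarizable continuum model of toluene the calculation returns 6.5 kcal/mol for the 4-(trifluoromethyl)phenyl member and 5.2 kcal/mol for the trifluoromethoxy member: a difference of 1.3 kcal/mol, and the trifluoromethoxy member lies lower. On paper, the trifluoromethoxy member's reaction forwards and the 4-(trifluoromethyl)phenyl member's backwards add up to an exchange, whose energy is the trifluoromethoxy member's reaction energy less the 4-(trifluoromethyl)phenyl member's. Between the gas phase and the conductor-like model of toluene the shifts in reaction energy are 0.0 kcal/mol for the 4-(trifluoromethyl)phenyl member, -0.1 kcal/mol for the trifluoromethoxy member: the difference goes from -1.2 kcal/mol to -1.3 kcal/mol, a change of 0.1 kcal/mol. The count for this class covers 241 pairs built from 183 reactions: signs aside, the median is 0.1 kcal/mol for a reaction energy's shift and 0.1 kcal/mol for a difference's change, and 0.3 kcal/mol bounds the change in eight pairs out of ten; for the 133 pairs that can be ranked in the gas phase, the ranking in the conductor-like model of toluene is the same in 127, reversed in none and too close to call in 6; this pair was itself counted. If a further pair from the class is to be judged, the difference in the gas phase serves as the estimate in the conductor-like model of toluene, to within 0.3 kcal/mol eight times out of ten; of the 133 ranked pairs the ranking survives in 127; here the difference is no steadier than a single reaction energy, whose median shift is 0.1 kcal/mol against 0.1 kcal/mol; the counts compare one setting with the other and give no verdict on the continuum model. In this pair the difference changes by 0.1 kcal/mol, within the rule's 0.3 kcal/mol; the trifluoromethoxy member stays the lower member, in the gas phase and in the conductor-like model of toluene.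

How often such an estimate holds was counted on some computed cases of the class; for further cases it may hold less often.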